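An acetyl group on one side, a methyl group and a ring carbonyl on the other: these are the groups on or next to the reacting atoms in `CC(=O)[C:8]#[N+:1][O-:3].C[C:9]1=[CH:2]CCC1=O>>CC(=O)[C:8]1=[N:1][O:3][C@@H:2]2CCC(=O)[C@:9]12C`. As drawn, from left to right, this step is a 1,3-dipolar cycloaddition of a nitrile oxide to an alkene.

What does the nitrile oxide bring? Its reacting chain runs C8, N1, O3. C8 bears the acetyl group and is tied to N1 by a triple bond. N1 carries a formal positive charge, and O3, at the end of the chain, carries a formal negative charge.

What does the alkene bring? It is a ketone with a five-membered carbon ring, and its double bond C9-C2 lies in that ring. C9 bears the methyl group and is bonded to the carbonyl carbon. C2 bears one hydrogen and is bonded to a ring methylene group. A second methylene group completes the path from C2 round to the carbonyl carbon.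

Which bonds change? Two bonds form: C8-C9 joins the carbon bearing the acetyl group to the carbon bearing the methyl group, and O3-C2 joins the oxygen to the other alkene carbon. C9-C2 drops to a single bond, and C8-N1 is a double bond in the product. At the saddle point the reacting atoms form a ring of five atoms.

What is new in the product? A five-membered ring of C8, N1, O3, C2 and C9 now shares the C9-C2 bond with the carbon ring. C8 keeps its acetyl group. C9 now bears four carbon neighbours, and C2 bears O3 beside its hydrogen. The product as drawn has no formal charges.

Barriers from the separated molecules, in electronic energy, in the gas phase, on geometries optimised at B3LYP-D3(BJ)/def2-SVP.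

+5.3 kcal/mol: by so much this step's barrier moves from B3LYP-D3(BJ)/def2-SVP, 7.7 kcal/mol, to ωB97M-V/def2-TZVP, 13.0 kcal/mol.

Over 1,453 steps of the class, computed alike, that change has a median of +4.9 kcal/mol; its middle eight tenths run from +3.8 kcal/mol to +5.7 kcal/mol: this step lies inside that span.

For a next step of this class computed alike: add the class's median to the barrier at B3LYP-D3(BJ)/def2-SVP and allow for 1.1 kcal/mol: so near the sum came to the barrier at ωB97M-V/def2-TZVP in eight of ten or more of these steps.

For this step too the sum came within the allowance: 12.6 kcal/mol, 0.4 kcal/mol from its barrier at ωB97M-V/def2-TZVP.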